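`c1ccc([C:3]2=[C:2](c3ccncc3)[C:5](=[O:10])[C:8](=[O:1])[O:7]2)cc1`

Each reactant is a five-membered ring holding one oxygen atom. Reading round the ring gives O7, C8, C5, C2 and C3, with carbonyl groups at C8 and C5 and a phenyl group on C3. The one change is the group on C2: the 4-pyridyl member is `O=C1OC(c2ccccc2)=C(c2ccncc2)C1=O`, and the cyclobutyl member is `O=C1OC(c2ccccc2)=C(C2CCC2)C1=O`. The step is drawn for the 4-pyridyl member as `c1ccc([C:3]2=[C:2](c3ccncc3)[C:5](=[O:10])[C:8](=[O:1])[O:7]2)cc1>>[O+:1]#[C-:8].c1ccc([C:3](=[O:7])[C:2](c2ccncc2)=[C:5]=[O:10])cc1`. O7-C8 breaks, C8-C5 breaks, and C8 leaves with O1 as carbon monoxide, in which C8-O1 has risen to a triple bond. In what remains, C2-C3 drops to a single bond, C5-C2 rises to a double bond and O7-C3 rises to a double bond, which gives a ketene with C5 as its central carbon. The varied group therefore sits on an atom that is an end of neither breaking bond, yet C2 is bonded directly to C5, which is an end of one of them.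

The forecaster reasoned that negative charge would build on C2 as the ring opened. A group able to spread that charge by conjugation should stabilise the transition state relative to the reactant. The 4-pyridyl ring was expected to align with the forming ketene and to take up electron density from C2 along the path. The forecaster thought that the saturated cyclobutyl group had no such outlet for the charge. It expected the 4-pyridyl member to have the lower barrier, and it guessed a size for the gap.

What follows is electronic energy at ωB97M-V/def2-TZVP on geometries from B3LYP-D3(BJ)/def2-SVP in the gas phase wherever nothing else is named, with each barrier counted from the reactant at its lowest located minimum. Concerning the ordering of the two barriers, the blind forecast that the 4-pyridyl member would have the lower barrier holds: the barrier in electronic energy above the reactant at its lowest located minimum at ωB97M-V/def2-TZVP//B3LYP-D3(BJ)/def2-SVP in the gas phase for the cyclobutyl member, 32.2 kcal/mol, is higher than that for the 4-pyridyl member, 31.1 kcal/mol. The blind forecast of 2.0 kcal/mol for the gap by which the 4-pyridyl member would lie below the other, both barriers taken in electronic energy above the reactant at its lowest located minimum at ωB97M-V/def2-TZVP//B3LYP-D3(BJ)/def2-SVP in the gas phase, came out 0.9 kcal/mol too large, which counts as a hit. From one member to the other, the barrier in electronic energy above the reactant at its lowest located minimum at ωB97M-V/def2-TZVP//B3LYP-D3(BJ)/def2-SVP in the gas phase of the 4-pyridyl member lies 1.1 kcal/mol below that of the cyclobutyl member.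

The transition states come next, and bond orders are Wiberg bond orders in the IAO basis and charges are IAO charges, at B3LYP-D3(BJ)/def2-SVP. The two breaking bonds, O7-C8 and C8-C5, share C8, and C5 is the end that stands next to C2. At the transition state of the 4-pyridyl member, C8-C5 is less advanced than O7-C8, and O7-C8 is further along than C8-C5 at the transition state of the cyclobutyl member. Setting the two saddle points side by side, the two members are about the same in the share of its change in bond order that O7-C8 has made, the share of its change in bond order that C8-C5 has made, the charge on O7, the charge on C8 and the charge on C5, all at the transition state. Along the path, the transition state is late in both members.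

At the far end of the step stand carbon monoxide and the ketene, and the reaction energy in electronic energy between the separate, relaxed molecules of the two sides at ωB97M-V/def2-TZVP//B3LYP-D3(BJ)/def2-SVP in the gas phase for the cyclobutyl member, 15.9 kcal/mol, is lower than that for the 4-pyridyl member, 17.0 kcal/mol. A final comparison returns to the barriers: the barrier in electronic energy above the reactant at its lowest located minimum at B3LYP-D3(BJ)/def2-SVP in the gas phase for the cyclobutyl member, 34.2 kcal/mol, is higher than that for the 4-pyridyl member, 33.1 kcal/mol.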